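How far does the barrier of the step `CC(C)[N:8]=[N+:6]=[N-:7].C1COC([C:4]#[CH:9])O1>>CC(C)[n:8]1[n:6][n:7][cH:9][c:4]1C1OCCO1` differ from level to level when all the geometries come from one optimisation? N8-C4 and N7-C9 are the two bonds that have to be made, and none has to be broken. N8 carries the isopropyl group, and N7 is the terminal nitrogen of the azide. C4 carries the ring with two oxygens, and C9 carries a hydrogen. In the product, N8, N6, N7, C9 and C4 stand in a five-membered ring.

As drawn, from left to right, this step is a 1,3-dipolar cycloaddition of an azide to an alkyne.

The saddle point and the minima on both sides were optimised at B3LYP-D3(BJ)/def2-SVP in gas phase, and every other level is a single point on those geometries. At the saddle point the reacting atoms form a ring of five atoms. What barrier and what reaction energy belong to the geometry's own level? And what shift comes with each single-point level? Energies are given in electronic energy at B3LYP-D3(BJ)/def2-SVP in the gas phase and a barrier is counted from the complex of the two partners, unless something else is named.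

For the step as drawn, the calculation gives a 17.3 kcal/mol barrier in electronic energy above the complex of the two partners at B3LYP-D3(BJ)/def2-SVP in the gas phase. Beside it stands a reaction energy that comes to -71.1 kcal/mol in electronic energy between the minima at the two ends of the path at B3LYP-D3(BJ)/def2-SVP in the gas phase.

What does the step look like at B3LYP/6-31G(d)? On those geometries the calculation yields a 17.7 kcal/mol barrier in electronic energy above the complex of the two partners at B3LYP/6-31G(d)//B3LYP-D3(BJ)/def2-SVP in the gas phase. With it comes a reaction energy that comes to -70.4 kcal/mol in electronic energy between the minima at the two ends of the path at B3LYP/6-31G(d)//B3LYP-D3(BJ)/def2-SVP in the gas phase. Set against B3LYP-D3(BJ)/def2-SVP, B3LYP/6-31G(d)//B3LYP-D3(BJ)/def2-SVP moves the barrier, counted from the complex of the two partners, by 0.4 kcal/mol: the two values count as about the same; both barriers are in electronic energy in the gas phase.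

Next in line are M06-2X/6-31G(d) and then M06-2X/6-311+G(d,p), taken one basis set after the other. The saddle point now stands at a 20.5 kcal/mol barrier in electronic energy above the complex of the two partners at M06-2X/6-31G(d)//B3LYP-D3(BJ)/def2-SVP in the gas phase. The two ends of the step are separated by a reaction energy that comes to -76.6 kcal/mol in electronic energy between the minima at the two ends of the path at M06-2X/6-31G(d)//B3LYP-D3(BJ)/def2-SVP in the gas phase. Set against B3LYP-D3(BJ)/def2-SVP, M06-2X/6-31G(d)//B3LYP-D3(BJ)/def2-SVP raises the barrier, counted from the complex of the two partners, by 3.2 kcal/mol; both barriers are in electronic energy in the gas phase.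

The second of this pair assigns the step a 22.2 kcal/mol barrier in electronic energy above the complex of the two partners at M06-2X/6-311+G(d,p)//B3LYP-D3(BJ)/def2-SVP in the gas phase. Its counterpart for the whole step is a reaction energy that comes to -71.0 kcal/mol in electronic energy between the minima at the two ends of the path at M06-2X/6-311+G(d,p)//B3LYP-D3(BJ)/def2-SVP in the gas phase. Set against B3LYP-D3(BJ)/def2-SVP, M06-2X/6-311+G(d,p)//B3LYP-D3(BJ)/def2-SVP raises the barrier, counted from the complex of the two partners, by 4.9 kcal/mol; both barriers are in electronic energy in the gas phase.

One level remains, ωB97X-D/def2-TZVP. On the same geometries the step receives a 23.0 kcal/mol barrier in electronic energy above the complex of the two partners at ωB97X-D/def2-TZVP//B3LYP-D3(BJ)/def2-SVP in the gas phase. Alongside stands a reaction energy that comes to -72.1 kcal/mol in electronic energy between the minima at the two ends of the path at ωB97X-D/def2-TZVP//B3LYP-D3(BJ)/def2-SVP in the gas phase. Set against B3LYP-D3(BJ)/def2-SVP, ωB97X-D/def2-TZVP//B3LYP-D3(BJ)/def2-SVP raises the barrier, counted from the complex of the two partners, by 5.7 kcal/mol; both barriers are in electronic energy in the gas phase.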